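`CC[N+:4](=[CH2:1])[O-:9].O=C1OC[CH:3]=[CH:6]1`

Two bonds have to be made here: C1-C6 forms and O9-C3 forms. Nothing is cut outright. The partners are the nitrone `CC[N+:4](=[CH2:1])[O-:9]` and the unsaturated lactone `O=C1OC[CH:3]=[CH:6]1`, and the product is the bicycle `CC[N:4]1[CH2:1][C@@H:6]2C(=O)OC[C@@H:3]2[O:9]1`.

Reading the drawings is simple enough. C1 is the methylene end of the nitrone, doubly bonded to N4, and N4 carries both the ethyl group and the negatively charged O9. In the lactone, C6 is the alkene carbon next to the carbonyl group, and C3 is the alkene carbon next to the ring methylene. C1-N4 drops to a single bond, and C6-C3 drops to a single bond. The formal charges on N4 and O9 are gone in the product. The reacting atoms C1, N4, O9, C3 and C6 form a ring of five atoms at the transition state, and the path followed is the exo one. In the product this new ring shares the C6-C3 edge with the lactone ring.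

That leaves the questions a drawing cannot settle. Do the carbon-carbon and the carbon-oxygen bond close as a pair, or does one go and the other catch up? Where on the way does the top of the hill lie? How high is it?

A word on terms: by bond order is meant the Wiberg bond order in the IAO basis, by charge the IAO charge. And on the energies: what follows is electronic energy at B3LYP-D3(BJ)/def2-SVP in the gas phase wherever nothing else is named, with each barrier counted from the complex of the two partners.

Now walk the path from the reactant end. The thing to look at in the middle is how close C1 has come to C6 and O9 to C3, and what bond order each contact has. In the calculation, 50% into the stretch of the path in which the bonds change, the electronic energy at B3LYP-D3(BJ)/def2-SVP in the gas phase stands at 12.7 kcal/mol above the complex of the two partners; C1-C6 is 2.27 Å long (bond order 0.29), O9-C3 is 2.06 Å long (0.33).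

Where is the top from here? According to the computed path, the transition state comes at 55% of the stretch of the path in which the bonds change. The climb is a barrier in electronic energy above the complex of the two partners at B3LYP-D3(BJ)/def2-SVP in the gas phase that comes to 13.1 kcal/mol. A single-point check on the same geometries yields a barrier in electronic energy above the complex of the two partners at ωB97M-V/def2-TZVP//B3LYP-D3(BJ)/def2-SVP in the gas phase that comes to 15.2 kcal/mol.

Past the top, the same two contacts are again the thing to watch, along with where the energy stands relative to the complex. Further on, 77% into the stretch of the path in which the bonds change, the electronic energy at B3LYP-D3(BJ)/def2-SVP in the gas phase stands at 5.8 kcal/mol above the complex of the two partners; C1-C6 is 1.90 Å long (bond order 0.69), O9-C3 is 1.78 Å long (0.67).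

What remains is the question of sequence for the two new bonds. Each has its own marker on the path: C1-C6 is half changed at 62% of the stretch of the path in which the bonds change, and O9-C3 is half changed at 60% of that stretch. As for the order of events, along the path O9-C3 and C1-C6 change together.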